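Question: for `[NH:5]=[CH2:3].CN(C)/[C:1](=[N:8]/[H])[CH2:6]C>>CN(C)[C:1]#[N:8].C[CH2:6][CH2:3][NH2:5]`, which bonds change, how far has each come at the saddle point, and how high is the barrier in each direction?

The bonds change within a ring of six reacting atoms: C1, C6, C3, N5, H8 and N8. In the reactant `[H]/[N:8]=[C:1](\[CH2:6]C)N(C)C`, C1 carries three groups: the dimethylamino group, the imine nitrogen N8 with its hydrogen H8, and the ethyl group, whose methylene carbon is C6. The partner `[CH2:3]=[NH:5]` is an imine with C3 as its methylene carbon and N5 as its nitrogen. Two bonds form. C3-C6 is the new bond that joins the ethyl group to the methylene carbon, and N5-H8 is the new bond that places the hydrogen on the imine nitrogen. Two bonds break. C6-C1 is lost, and so is H8-N8. As drawn, C3-N5 drops to a single bond, and the products are `CN(C)C#N` and `CCCN`.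

What remains open is the picture at the saddle point. How long are the four forming and breaking bonds there? Has the hydrogen transfer or the carbon transfer come further? How do the two sides compare in energy?

Bond orders (Wiberg, IAO basis) and IAO charges are ours, at B3LYP-D3(BJ)/def2-SVP on the geometries of the RGD1 data set. The saddle point and the energies are that set's own: electronic energies at B3LYP-D3/TZVP in the gas phase, each side as the set optimised it, each molecule on its own. The set assigned the saddle point to this reaction with a trained classifier, and it reports no path followed from it at a DFT level.

The optimised saddle point has lengths of 2.36 Å for C3-C6 and 1.08 Å for N5-H8 and 2.08 Å for C6-C1 and 1.58 Å for H8-N8 at the transition state. For the hydrogen, each bond's share of its change is the useful measure: N5-H8 has made 73% of its change in bond order, and H8-N8 has made 77% of its change in bond order. For the ethyl carbon the same measure applies: C6-C1 has made 55% of its change in bond order, and C3-C6 has made 34% of its change in bond order. Setting the hydrogen transfer beside the new carbon-carbon bond, at the transition state, N5-H8 is further along than C3-C6. Within the carbon transfer itself, C6-C1 is further along than C3-C6 at the transition state. The two bonds that only change their order appear in the calculation as C1-N8 with a bond order of 2.33 at the transition state and C3-N5 with a bond order of 1.51. Does the saddle point look like either side? Over the whole ring, on average the four forming and breaking bonds stand at 59% of their change in bond order, and the transition state is central.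

Now the energies. The computed climb is a barrier above the separate reactants that comes to 71.9 kcal/mol. Comparing the two sides, the calculation finds a reaction energy of -5.3 kcal/mol. For the back reaction, in which the cyano carbon C1 and the amine hydrogen H8 are the atoms to be rejoined to C6 and N8, there is a reverse barrier above the separate products that comes to 77.2 kcal/mol. A second calculation, at the more reliable ωB97M-V/def2-TZVP//B3LYP-D3(BJ)/def2-SVP and with each molecule at its lowest located minimum, gives this step a forward barrier of 79.4 kcal/mol.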